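`O=[S@@:8](c1ccco1)[O:3][CH2:6][CH:4]=[CH2:9]`

Which bonds have to be made and broken? C9-S8 forms and C6-O3 breaks in the reaction `O=[S@@:8](c1ccco1)[O:3][CH2:6][CH:4]=[CH2:9]>>O=[S@:8](c1ccco1)([CH2:9][CH:4]=[CH2:6])=[O:3]`. The step drawn here, read from left to right, is a [2,3] rearrangement of an allyl sulfinate to an allyl sulfone.

What is the molecule on the left? It is the allyl sulfinate. Its sulfur, S8, carries an oxygen by a double bond, O3 by a single bond, and a furan ring through the ring carbon next to the ring oxygen. O3 carries the allyl chain at C6, a methylene carbon. C6 is joined to C4, which bears one hydrogen, and C4 is joined by a double bond to C9, a methylene end.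

What is the molecule on the right? It is the allyl sulfone. S8 has four partners here: two oxygens, each by a double bond, the furan ring, and C9, the carbon that stood at the free end of the chain on the left. C6 is now the methylene end of the double bond.

What becomes of the bonds between these atoms? C9-C4 drops to a single bond. C4-C6 rises to a double bond. O3-S8 rises to a double bond.

Which atoms take part? S8, O3, C6, C4 and C9 are the reacting atoms, and at the transition state they form a ring of five atoms.

One set of geometries, optimised at B3LYP-D3(BJ)/def2-SVP, serves both levels; a reaction energy is the difference between the reactant and the product, each at its lowest located minimum; all energies are electronic energies in the gas phase. The reaction energy of this step is 4.4 kcal/mol at B3LYP-D3(BJ)/def2-SVP, -9.8 kcal/mol at ωB97M-V/def2-TZVP, a shift of -14.2 kcal/mol; the two levels give the reaction energy opposite signs. For this class (97 counted steps), the shift has its median at -14.6 kcal/mol; -15.5 kcal/mol to -13.5 kcal/mol holds eight of ten; this step is among those counted and lies inside that span. For a further step of this class, take 14.6 kcal/mol off its reaction energy at B3LYP-D3(BJ)/def2-SVP to estimate the one at ωB97M-V/def2-TZVP, give or take 1.1 kcal/mol, that span's farthest reach from its median; such a margin covers the move from one level to the other and says nothing of the error left at the second. On this step: 4.4 kcal/mol less 14.6 kcal/mol gives -10.2 kcal/mol, where ωB97M-V/def2-TZVP gives -9.8 kcal/mol; 0.4 kcal/mol apart, inside the margin.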